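`CCOC1=[CH:5][C@:7]2(C)[N:8]=[N:4][C@H:11]1[N:2]=[N:1]2>>CCOc1[cH:11][n:4][n:8][c:7](C)[cH:5]1.[N:2]#[N:1]`

`CC(C)(C)[C:3]1=[CH:5][C@:7]2(C)[N:8]=[N:4][C@H:11]1[N:2]=[N:1]2>>CC(C)(C)[c:3]1[cH:11][n:4][n:8][c:7](C)[cH:5]1.[N:2]#[N:1]`

One class holds both reactions shown: taken from left to right as drawn, either one is a retro-Diels-Alder loss of dinitrogen from the bicyclic adduct of an azine and an alkyne.

The ethoxy member and the tert-butyl member start from the same bicyclic frame. Bridgehead C7 carries a methyl group, bridgehead C11 a hydrogen, and three two-atom bridges join them: C5 and the ring carbon double-bonded to it, the double-bonded pair N8 and N4, and the double-bonded pair N1 and N2. The right-hand side of each reaction holds two molecules: dinitrogen, made up of N1 and N2, and a six-membered ring of four carbons and two adjacent nitrogens. The carbon joined to C5 and C11 is labelled C3 in the tert-butyl member; the ethoxy member's drawing gives it no number, and I call it C3 there too.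

In both reactions C7-N1 and N2-C11 break. N1-N2, drawn double on the left, is drawn triple on the right. In the new ring, C7-N8, C7-C5 and C11-N4 gain double-bond character, while N4-N8 is double on the left and a ring bond on the right.

The one group that changes is the substituent on C3: ethoxy, bound through its oxygen, or tert-butyl, bound through its central carbon. On the left-hand side C3 is next to C11, an end of N2-C11, and two bonds from C7. On the right-hand side the group stands on that same carbon, between C5 and C11.

Reaction energies are ranked with their signs, the more negative being the lower, and not ranked at 1.0 kcal/mol or less apart; structures are not part of the comparison: reactants and products are the gas-phase ones in both media; only the medium changes; the reaction energies stay electronic and at B3LYP-D3(BJ)/def2-SVP; both reaction energies are defined alike: the difference between the separate, relaxed molecules of the two sides, with the left-hand side subtracted.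

For the reaction energy in the gas phase the calculation returns -61.8 kcal/mol for the ethoxy member and -57.7 kcal/mol for the tert-butyl member, so that the ethoxy member lies 4.1 kcal/mol lower.

The reaction energies in a conductor-like polarizable continuum model of acetonitrile are -64.0 kcal/mol (the ethoxy member) and -59.5 kcal/mol (the tert-butyl member); the difference comes to 4.5 kcal/mol, and the lower value belongs to the ethoxy member.

Run the tert-butyl member's reaction forwards and the ethoxy member's backwards, on paper: the energy of that exchange is the tert-butyl member's reaction energy less the ethoxy member's.

Between the gas phase and the conductor-like model of acetonitrile the shifts in reaction energy are -2.2 kcal/mol for the ethoxy member, -1.8 kcal/mol for the tert-butyl member: the difference goes from +4.1 kcal/mol to +4.5 kcal/mol, a change of 0.4 kcal/mol.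

For this class the count runs over 48 pairs, which draw on 35 reactions: this change of medium shifts a reaction energy by 1.8 kcal/mol and the difference within a pair by 0.2 kcal/mol, median sizes; in eight pairs out of ten the difference changes by at most 0.5 kcal/mol; for the 26 pairs that can be ranked in the gas phase, the ranking in the conductor-like model of acetonitrile is the same in 25, reversed in none and too close to call in 1; that count includes this pair.

In the case of one more pair from this class, no correction is applied: the difference in the gas phase is taken over in the conductor-like model of acetonitrile, and eight times out of ten that misses by 0.5 kcal/mol or less; of the 26 ranked pairs the ranking survives in 25; one reaction energy alone shifts by 1.8 kcal/mol in the median, at least double the 0.2 kcal/mol of a difference; what is measured is the change of medium, not the error of the continuum model.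

This pair's own difference changes by 0.4 kcal/mol between the two settings, within the rule's 0.5 kcal/mol; the ranking is the same both times: the ethoxy member lies lower in the gas phase and in the conductor-like model of acetonitrile.

How often such an estimate holds was counted on some computed cases of the class; for further cases it may hold less often.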